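A: On seeing `[O:7]=[c:4]1[cH:1][c:5](O)o[o:2]1` go to `[O:7]=[C:4]=[CH:1][C:5]1(O)O[O:2]1`, the forecaster thought of an oxygen that should wander from one end of a three-carbon chain to the other. The chain is C4, C1, C5. O2 sits on the carbonyl carbon C4 in the five-membered ring as drawn, and in the product it sits on C5, the carbon that bears the hydroxyl group.

B: And what did it make of the product?

A: The forecaster reasoned that the three-membered peroxide ring and the cumulated ketene would be costly next to the conjugated five-membered ring. It reasoned that a step so costly should have a transition state close to the product, and it expected the new link to C5 to be fairly developed by then. The old link to C4 should in its view be considerably stretched. The forecaster thought that the hydroxyl group and the carbonyl group would help somewhat, and it expected the barrier to stay high all the same.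

B: Then to the geometry. The reacting atoms form a ring of four atoms at the saddle point. How long is the forming bond there?

A: The optimised saddle point has C5-O2 at 1.87 Å at the transition state, on the way to C5-O2 at 1.39 Å at the product end of the path. On that distance, the blind forecast of 1.85 Å for C5-O2 at the transition state was 0.02 Å too short, which counts as a hit.

B: And the bond that breaks?

A: It starts as C4-O2 at 1.44 Å at the reactant end of the path, and the saddle point shows C4-O2 at 2.25 Å at the transition state. The forecast of 2.05 Å for C4-O2 was 0.20 Å too short.

B: Is it a proper saddle point, and which stretch carries the motion?

A: The frequencies show a single imaginary frequency of 421i cm-1. Within that mode, C5-O2 makes up 69% of the stretching of the two forming and breaking bonds in the imaginary mode.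

B: Lengths alone do not tell me how far each bond has come. What do the bond orders say?

A: A word on terms: by bond order is meant the Wiberg bond order in the IAO basis, by charge the IAO charge, at B3LYP-D3(BJ)/def2-SVP. The calculation finds C5-O2 with a bond order of 0.32 at the transition state and C4-O2 with a bond order of 0.19. Counted as progress, C5-O2 stands at 33% of its change in bond order, while C4-O2 stands at 80% of its change in bond order.

B: What about the carbon chain and the carbonyl group?

A: Along the chain there is C5-C1 with a bond order of 1.14 next to C4-C1 with a bond order of 1.49, and the carbonyl end has C4-O7 with a bond order of 2.09.

B: Does O2 carry charge while it is between the two carbons?

A: The migrating oxygen begins as O2 with a charge of -0.17 e at the reactant end of the path and is found as O2 with a charge of -0.39 e at the transition state. Its target begins as C5 with a charge of 0.44 e at the reactant end of the path and is found as C5 with a charge of 0.58 e at the transition state.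

B: Where on the path does that place the saddle point?

A: As an average, the two forming and breaking bonds have made 56% of their change in bond order on average. Concerning the position, the blind forecast that the transition state would be late does not hold: the saddle point is central.

B: Which of the two bonds moves first, and is there any intermediate?

A: Along the path C4-O2 changes before C5-O2. Also, the path runs in one stage.

B: That leaves the energies. From where are they counted?

A: The convention is this: barriers are counted from the minimum at the reactant end of the path; unless something else is named they are given in electronic energy, in the gas phase, at ωB97M-V/def2-TZVP//B3LYP-D3(BJ)/def2-SVP. Between the two ends the calculation has a 32.0 kcal/mol reaction energy in electronic energy between the minima at the two ends of the path at ωB97M-V/def2-TZVP//B3LYP-D3(BJ)/def2-SVP in the gas phase.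

B: How high is the climb, and does it depend on the functional?

A: One functional yields a barrier of 58.4 kcal/mol in electronic energy above the minimum at the reactant end of the path at M06-2X/def2-TZVP//B3LYP-D3(BJ)/def2-SVP in the gas phase. The level of the geometry itself yields a barrier of 55.6 kcal/mol in electronic energy above the minimum at the reactant end of the path at B3LYP-D3(BJ)/def2-SVP in the gas phase. The reference level comes out with a barrier of 55.3 kcal/mol in electronic energy above the minimum at the reactant end of the path at ωB97M-V/def2-TZVP//B3LYP-D3(BJ)/def2-SVP in the gas phase. For the height, the blind forecast of 38.0 kcal/mol for the barrier in electronic energy above the minimum at the reactant end of the path at ωB97M-V/def2-TZVP//B3LYP-D3(BJ)/def2-SVP in the gas phase was 17.3 kcal/mol too low.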